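`C/[CH:7]=[CH:2]/[CH2:8][O:6]/[CH:1]=[CH:9]\c1ccccn1`

Let us begin with the ring of atoms in which the bonds change, and walk round it on the board: C9, C1, O6, C8, C2, C7. In the reactant `C/[CH:7]=[CH:2]/[CH2:8][O:6]/[CH:1]=[CH:9]\c1ccccn1` these six atoms make an open chain. C9 and C1 are the two carbons of the enol ether double bond, and C9 carries the pyridyl ring. O6 links C1 to the methylene carbon C8. Beyond C8 comes the double bond C2-C7, and C7 carries the methyl group.

Now we look at the product, `C[C@@H:7]([CH:2]=[CH2:8])[C@H:9](c1ccccn1)[CH:1]=[O:6]`. C9-C7 forms, a new bond between the two ends of the chain. O6-C8 breaks. C1-O6 rises to a double bond, which gives the aldehyde. C8-C2 rises to a double bond, which gives the vinyl group. C9-C1 drops to a single bond, and C2-C7 drops to a single bond. C7 and C9 both become stereocentres.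

At the saddle point the reacting atoms form a ring of six atoms, and the shape of that ring is a chair. The geometry of this saddle point was found at B3LYP-D3(BJ)/def2-SVP in the gas phase; every other level we write down is a single point on the structures optimised there.

What do we want to know? How high is the barrier at the geometry's own level? What does each of the other levels give for the same step? And how does the reaction energy come out at each of them?

Before any number goes on the board, the convention: energies are given in electronic energy at B3LYP-D3(BJ)/def2-SVP in the gas phase, unless something else is named, and a barrier is counted from the reactant at its lowest located minimum.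

For the climb to the chair saddle point, with the saddle point and the minima on both sides kept as optimised at B3LYP-D3(BJ)/def2-SVP, the barrier in electronic energy above the reactant at its lowest located minimum in the gas phase comes to 22.9 kcal/mol at B3LYP-D3(BJ)/def2-SVP, 22.3 kcal/mol at B3LYP-D3(BJ)/def2-TZVP, 30.2 kcal/mol at M06-2X/6-31G(d), 30.7 kcal/mol at M06-2X/def2-TZVP, 29.5 kcal/mol at ωB97M-V/def2-TZVP and 29.7 kcal/mol at ωB97X-D/def2-TZVP.

Next, the reaction energies, beginning at the geometry's own level, where we write a reaction energy of -10.6 kcal/mol in electronic energy between the separate, relaxed molecules of the two sides at B3LYP-D3(BJ)/def2-SVP in the gas phase. Beside it stands a reaction energy of -11.0 kcal/mol in electronic energy between the separate, relaxed molecules of the two sides at B3LYP-D3(BJ)/def2-TZVP//B3LYP-D3(BJ)/def2-SVP in the gas phase. Then we note a reaction energy of -11.6 kcal/mol in electronic energy between the separate, relaxed molecules of the two sides at M06-2X/6-31G(d)//B3LYP-D3(BJ)/def2-SVP in the gas phase. After that comes a reaction energy of -11.1 kcal/mol in electronic energy between the separate, relaxed molecules of the two sides at M06-2X/def2-TZVP//B3LYP-D3(BJ)/def2-SVP in the gas phase. The two remaining entries are a reaction energy of -14.4 kcal/mol in electronic energy between the separate, relaxed molecules of the two sides at ωB97M-V/def2-TZVP//B3LYP-D3(BJ)/def2-SVP in the gas phase and a reaction energy of -13.9 kcal/mol in electronic energy between the separate, relaxed molecules of the two sides at ωB97X-D/def2-TZVP//B3LYP-D3(BJ)/def2-SVP in the gas phase.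

Now the shifts of the barrier, in the same order of levels. Going from B3LYP-D3(BJ)/def2-SVP to B3LYP-D3(BJ)/def2-TZVP//B3LYP-D3(BJ)/def2-SVP, in electronic energy in the gas phase, moves the barrier, counted from the reactant at its lowest located minimum, by 0.6 kcal/mol, which counts as about the same. Going from B3LYP-D3(BJ)/def2-SVP to M06-2X/6-31G(d)//B3LYP-D3(BJ)/def2-SVP, in electronic energy in the gas phase, raises the barrier, counted from the reactant at its lowest located minimum, by 7.3 kcal/mol. Going from B3LYP-D3(BJ)/def2-SVP to M06-2X/def2-TZVP//B3LYP-D3(BJ)/def2-SVP, in electronic energy in the gas phase, raises the barrier, counted from the reactant at its lowest located minimum, by 7.8 kcal/mol. Going from B3LYP-D3(BJ)/def2-SVP to ωB97M-V/def2-TZVP//B3LYP-D3(BJ)/def2-SVP, in electronic energy in the gas phase, raises the barrier, counted from the reactant at its lowest located minimum, by 6.6 kcal/mol. Going from B3LYP-D3(BJ)/def2-SVP to ωB97X-D/def2-TZVP//B3LYP-D3(BJ)/def2-SVP, in electronic energy in the gas phase, raises the barrier, counted from the reactant at its lowest located minimum, by 6.8 kcal/mol.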